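`CO[C:9]1=[C:1](F)[CH2:8][C:3](=O)[O:7][CH2:6]1>>CO[C:9]([C:1](F)=[CH2:8])=[CH2:6].O=[C:3]=[O:7]`

`COC(=O)O[C:1]1=[C:9](OC)[CH2:6][O:7][C:3](=O)[CH2:8]1>>COC(=O)O[C:1]([C:9](OC)=[CH2:6])=[CH2:8].O=[C:3]=[O:7]`

The two reactions drawn here belong to one class: read from left to right, each is a retro-hetero-Diels-Alder loss of carbon dioxide from a 3,6-dihydro-2-pyranone to a diene.

One group separates the two structures: C1 carries a fluorine atom in the fluoro member and a methoxycarbonyloxy group in the methoxycarbonyloxy member. Everything else in the drawings is common to both. Each reactant is a six-membered cyclic ester with one carbon-carbon double bond in the ring. The ring runs from C9 through C1, C8, C3 and O7 to C6 and back to C9, with C1-C9 as the double bond, a methoxy group on C9 and a carbonyl oxygen on C3. In both reactions two ring bonds break, C8-C3 and C6-O7, and no bond forms between atoms that were apart. The remaining ring bonds change their drawn order: C1-C9 drops to a single bond, while C8-C1, C9-C6 and O7-C3 each rise to a double bond. The changed group stands on C1, an atom that keeps the same neighbours throughout; C1 is bonded directly to C8, which loses its bond to C3. The products are carbon dioxide, made of C3, O7 and the carbonyl oxygen, and a diene with methylene ends at C8 and C6, the methoxy group on C9 and the changed group on C1.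

Both members' barriers are counted from the reactant at its lowest located minimum; both levels are asked on one set of geometries, optimised at B3LYP-D3(BJ)/def2-SVP; no lower barrier is named where the two lie within 1.0 kcal/mol; the numbers compared are electronic energies in the gas phase.

At B3LYP/def2-SVP, the fluoro member has a barrier of 40.6 kcal/mol and the methoxycarbonyloxy member one of 42.4 kcal/mol, a gap of 1.8 kcal/mol with the fluoro member as the lower.

The fluoro member's barrier stands at 39.8 kcal/mol and the methoxycarbonyloxy member's at 40.9 kcal/mol at B3LYP-D3(BJ)/def2-SVP; the fluoro member's is the lower by 1.1 kcal/mol.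

Between B3LYP/def2-SVP and B3LYP-D3(BJ)/def2-SVP the two barriers move by -0.8 kcal/mol (the fluoro member) and -1.5 kcal/mol (the methoxycarbonyloxy member); the methoxycarbonyloxy member's barrier less the fluoro member's makes a gap of +1.8 kcal/mol before the change and of +1.1 kcal/mol after, a move of 0.7 kcal/mol.

Over 387 counted pairs, made of 306 reactions of this class, barriers move by 0.9 kcal/mol in the median, gaps by 0.4 kcal/mol, each taken without its sign; in eight of ten pairs the gap moves by 1.0 kcal/mol at most; the order that is called at B3LYP/def2-SVP, in 253 pairs, stands at B3LYP-D3(BJ)/def2-SVP in 236, is turned round in none and is too close to call in 17; this pair is one of those counted.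

Turning to a further pair of the class, the gap at B3LYP-D3(BJ)/def2-SVP is estimated as the gap at B3LYP/def2-SVP, plus or minus 1.0 kcal/mol in eight cases of ten; a barrier by itself moves by 0.9 kcal/mol in the median, at least twice as far as a gap (0.4 kcal/mol); what is counted is how the change of level carries through a pair, not the error of either level.

This pair's own move of the gap, 0.7 kcal/mol, lies within the 1.0 kcal/mol of eight in ten; and the order stands: the lower barrier is the fluoro member's at B3LYP/def2-SVP and at B3LYP-D3(BJ)/def2-SVP.

How often such an estimate holds was counted on some computed cases of the class; for further cases it may hold less often.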